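Look at the bonds that have to be made and broken in this step: `C[C:8]#[N+:5][N-:1][C:10](CC#N)=[C:7](C)[CH3:2]>>C/[CH:8]=[N:5]/[N:1]=[C:10](/CC#N)[C:7](C)=[CH2:2]`. H2-C8 forms and H2-C2 breaks, so the hydrogen H2 leaves C2, the carbon of a methyl group on C7, and ends up on C8. What connects those two carbons? Trace the chain: C2 is bonded to C7, C7 to C10, C10 to N1, N1 to N5 and N5 to C8. On the left you see a triple bond between C8 and N5, a positive formal charge on N5, a negative one on N1, and a double bond between C10 and C7. On the right the formal charges are gone. C2-C7 rises to a double bond, C10-N1 rises to a double bond, C7-C10 drops to a single bond, and N5-C8 is drawn as a double bond. C10 also carries a cyanomethyl group, and that group stays as drawn.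

The step drawn here, read from left to right, is a [1,6] shift of hydrogen from a methyl group, cis to the dipole on the far carbon of the vinyl group, to the nitrile carbon of an N-vinyl nitrile imine, giving an azine. This shift is one of two rival steps of this nitrile imine, and this calculation does not show it to beat the other, ring closure to a 4H-pyrazole.

So what stands open? How high is the saddle point above the reactant? What separates the reactant from the product? And how far do those numbers differ from one level to another? The saddle point and the minima on both sides were optimised at B3LYP-D3(BJ)/def2-SVP in the gas phase, and every other level you meet here is a single point on those geometries. The setting, unless another is named: electronic energy, B3LYP-D3(BJ)/def2-SVP, the gas phase, with a barrier measured from the reactant at its lowest located minimum.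

Start at the geometry's own level, where the step has a barrier of 24.4 kcal/mol above the reactant at its lowest located minimum, in electronic energy at B3LYP-D3(BJ)/def2-SVP in the gas phase. Now take those geometries and run a single point on them: the result is a barrier of 25.3 kcal/mol above the reactant at its lowest located minimum, in electronic energy at B3LYP/def2-SVP//B3LYP-D3(BJ)/def2-SVP in the gas phase. A second single point brings a different functional on the same basis set, and it gives a barrier of 24.8 kcal/mol above the reactant at its lowest located minimum, in electronic energy at ωB97X-D/def2-SVP//B3LYP-D3(BJ)/def2-SVP in the gas phase. The third has the basis set changed, and there you find a barrier of 23.5 kcal/mol above the reactant at its lowest located minimum, in electronic energy at B3LYP-D3(BJ)/6-31G(d)//B3LYP-D3(BJ)/def2-SVP in the gas phase.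

Now the product end of the path. The geometry's own level gives a reaction energy that comes to -17.1 kcal/mol between the reactant and the product, each at its lowest located minimum, in electronic energy at B3LYP-D3(BJ)/def2-SVP in the gas phase. The first single point yields a reaction energy that comes to -17.2 kcal/mol between the reactant and the product, each at its lowest located minimum, in electronic energy at B3LYP/def2-SVP//B3LYP-D3(BJ)/def2-SVP in the gas phase. From the second you get a reaction energy that comes to -20.1 kcal/mol between the reactant and the product, each at its lowest located minimum, in electronic energy at ωB97X-D/def2-SVP//B3LYP-D3(BJ)/def2-SVP in the gas phase. The third gives a reaction energy that comes to -19.8 kcal/mol between the reactant and the product, each at its lowest located minimum, in electronic energy at B3LYP-D3(BJ)/6-31G(d)//B3LYP-D3(BJ)/def2-SVP in the gas phase.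

Back to the barrier, then, and to each level set beside the geometry's own. What does the dispersion term do here? At B3LYP-D3(BJ)/def2-SVP, in electronic energy, the D3(BJ) dispersion term moves the barrier, counted from the reactant at its lowest located minimum, by 0.9 kcal/mol: the two values count as about the same. And the different functional? Going from B3LYP-D3(BJ)/def2-SVP to ωB97X-D/def2-SVP//B3LYP-D3(BJ)/def2-SVP, in electronic energy in the gas phase, moves the barrier, counted from the reactant at its lowest located minimum, by 0.4 kcal/mol: the two values count as about the same. And the changed basis set? Going from B3LYP-D3(BJ)/def2-SVP to B3LYP-D3(BJ)/6-31G(d)//B3LYP-D3(BJ)/def2-SVP, in electronic energy in the gas phase, moves the barrier, counted from the reactant at its lowest located minimum, by 0.9 kcal/mol: the two values count as about the same.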